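`O=c1o[cH:3][cH:4][cH:2][c:9]1C(F)(F)F.CS[C:1]#[CH:7]>>CS[C:1]1=[CH:7][C@:9]2(C(F)(F)F)C(=O)O[C@H:3]1[CH:4]=[CH:2]2`

`O=c1o[cH:3][cH:4][cH:2][c:9]1Cl.CS[C:1]#[CH:7]>>CS[C:1]1=[CH:7][C@:9]2(Cl)C(=O)O[C@H:3]1[CH:4]=[CH:2]2`

The two reactions shown share their class: either one, taken from left to right as drawn, is a Diels-Alder reaction of a 2-pyrone with an alkyne.

The trifluoromethyl member and the chloro member have the same alkyne on the left-hand side, with a methylsulfanyl group on C1 and a hydrogen on C7. Beside it stands in each case the pyrone ring, which holds a ring oxygen and, on a ring carbon next to that oxygen, a carbonyl group. C3 is bonded to the ring oxygen, and the chain C3, C4, C2, C9 runs round the ring to the carbonyl carbon. Drawn with localised bonds, this ring has its double bonds at C4-C3 and C9-C2. The right-hand side of each member is one bicyclic lactone. Its new bonds are C9-C7 and C3-C1. C9-C2 and C4-C3 each drop to a single bond, and C2-C4 rises to a double bond. C7-C1, a triple bond on the left-hand side, is a double bond on the right-hand side. No connection between two atoms is lost. The one group changed is the substituent on C9: a trifluoromethyl group in the trifluoromethyl member, a chlorine atom in the chloro member. On the left-hand side it stands on ring atom C9, next to the carbonyl carbon. On the right-hand side it stands on that same atom, which is now bonded to C7, C2, the carbonyl carbon and the group. The group therefore sits directly on an atom whose bonds change, at one end of the new bond C9-C7.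

Reaction energies are ranked with their signs, the more negative being the lower, and not ranked at 1.0 kcal/mol or less apart; structures are not part of the comparison: reactants and products are the gas-phase ones in both media; a reaction energy is, for both members, the difference between the separate, relaxed molecules of the two sides, left-hand side subtracted from right-hand side; the four reaction energies are electronic energies, computed at B3LYP-D3(BJ)/def2-SVP.

The reaction energies in the gas phase are -40.8 kcal/mol (the trifluoromethyl member) and -38.7 kcal/mol (the chloro member): the trifluoromethyl member is lower in reaction energy by 2.1 kcal/mol.

In a conductor-like polarizable continuum model of acetonitrile, -38.3 kcal/mol is computed as the reaction energy of the trifluoromethyl member, -37.0 kcal/mol as that of the chloro member: the trifluoromethyl member is lower in reaction energy by 1.3 kcal/mol.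

On paper, the chloro member's reaction forwards and the trifluoromethyl member's backwards add up to an exchange, whose energy is the chloro member's reaction energy less the trifluoromethyl member's.

The step from the gas phase to the conductor-like model of acetonitrile changes the reaction energy of the trifluoromethyl member by +2.5 kcal/mol and that of the chloro member by +1.7 kcal/mol: the difference goes from +2.1 kcal/mol to +1.3 kcal/mol, a change of 0.8 kcal/mol.

The count for this class covers 533 pairs built from 315 reactions: signs aside, the median is 2.0 kcal/mol for a reaction energy's shift and 0.5 kcal/mol for a difference's change, and 0.9 kcal/mol bounds the change in eight pairs out of ten; of 414 pairs with a lower member in the gas phase, that member is still the lower in the conductor-like model of acetonitrile in 383, the other one in none, and the call is too close in 31; this pair is part of that count.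

On a further pair from this class, no correction is applied: the difference in the gas phase is taken over in the conductor-like model of acetonitrile, and eight times out of ten that misses by 0.9 kcal/mol or less; in 383 of the 414 ranked pairs the lower member stays the same; the 0.5 kcal/mol of a difference compares with 2.0 kcal/mol for a reaction energy on its own: at least double; whether the continuum model is right in itself, these counts do not say.

Held against that rule, this pair's difference changes by 0.8 kcal/mol, within the rule's 0.9 kcal/mol; the trifluoromethyl member stays the lower member, in the gas phase and in the conductor-like model of acetonitrile.

How often such an estimate holds was counted on some computed cases of the class; for further cases it may hold less often.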